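Problem. For the step `C/C(=[C-:7]\N)[N+:9](C)(N)[CH3:3]>>C/C(=[C:7](\N)[CH3:3])[N:9](C)N`, how high is the barrier, and how long are C3-N9 and C3-C7 at the transition state? The convention of the answer is this: the level is B3LYP-D3/TZVP in the gas phase and the energies are given in electronic energy, unless something else is named; a barrier is counted from the reactant as the data set optimised it on its own. The RGD1 data set gives the energies, at B3LYP-D3/TZVP; ours, on the set's geometries, are the bond orders and charges, at B3LYP-D3(BJ)/def2-SVP; the set assigned the saddle point to this reaction with a trained classifier, and it reports no path followed from it at a DFT level. The data set lists this step in the opposite direction: the side told here as the reactant is the one that it lists as the product, and the barrier told here is counted from the data set's own energies of the saddle point and of that side.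

Solution. Read the drawn structures side by side. The reactant `C/C(=[C-:7]\N)[N+:9](C)([CH3:3])N` carries a formal negative charge on the alkene carbon C7, which also bears an amino group. The neighbouring alkene carbon bears a methyl group and the nitrogen N9. N9 has a formal positive charge and four substituents: that alkene carbon, two methyl groups and an amino group. One of the two methyl carbons is C3. In the product `[CH3:3]/[C:7](N)=C(/C)[N:9](C)N` there are no formal charges, C3 sits on C7, and N9 keeps one methyl group and its amino group. Two bonds change. C3-N9 breaks. C3-C7 forms. C7 and N9 are both bonded to the same alkene carbon, so the reacting atoms C3, C7, that carbon and N9 make a ring of four atoms at the saddle point. The product side is one molecule, and the whole step is a shift of a methyl group within one molecule.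

What kind of transition state would one expect from the structures alone? The forecaster pictured a substitution at the methyl carbon, with the carbanion as the attacking partner and the charged nitrogen as the leaving group. It reasoned that the small ring forces both partners to the same side of the methyl group, so the barrier should lie above that of an open substitution. Against this the forecaster thought that the drive is strong, because separated charges would be cancelled and a new carbon-carbon bond would be gained. From that drive it expected the breaking bond to be stretched but not gone, and it expected the forming bond to be long, the longer of the two. The forecaster concluded that the barrier should be a balance of the ring constraint against the drive.

Now the geometry. For the saddle point the calculation gives lengths of 2.04 Å for C3-N9 and 2.33 Å for C3-C7 at the transition state. On the breaking bond: the forecast of 1.95 Å for C3-N9 is 0.09 Å shorter than the calculated value and counts as a hit. On the forming bond: the forecast of 2.20 Å for C3-C7 is 0.13 Å shorter than the calculated value and counts as a hit.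

How far has each bond changed in this one picture? A word on the measures: the bond orders are of Wiberg's kind, in the IAO basis and the charges are IAO charges, at B3LYP-D3(BJ)/def2-SVP on the data set's geometries. The calculation gives a C3-N9 bond order of 0.44 at the transition state and a C3-C7 bond order of 0.44. As shares of the change between reactant and product: C3-N9 has made 54% of its change in bond order, and C3-C7 has made 42% of its change in bond order. For the pair, on average the two forming and breaking bonds stand at 48% of their change in bond order. On the position of the saddle point between the two sides: this is a central transition state. The charges that the calculation gives there are -0.14 e on C7 at the transition state, -0.33 e on C3 and 0.03 e on N9.

Now the energies. For the methyl shift the calculation gives a barrier of 35.2 kcal/mol in electronic energy at B3LYP-D3/TZVP in the gas phase (above the reactant as the data set optimised it on its own). On the height of the barrier: the blind forecast of 28.0 kcal/mol for the barrier in electronic energy at B3LYP-D3/TZVP in the gas phase (above the reactant as the data set optimised it on its own) lies 7.2 kcal/mol under the calculated value. For the balance of the two sides the calculation gives a reaction energy in electronic energy at B3LYP-D3/TZVP in the gas phase (between the molecules of the two sides, each as the data set optimised it on its own) that comes to -59.4 kcal/mol. For the way back the calculation gives a reverse barrier of 94.6 kcal/mol in electronic energy at B3LYP-D3/TZVP in the gas phase (above the product as the data set optimised it on its own).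

In short: a barrier of 35.2 kcal/mol in electronic energy at B3LYP-D3/TZVP in the gas phase (above the reactant as the data set optimised it on its own); C3-N9 at 2.04 Å and C3-C7 at 2.33 Å at the transition state.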